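Student: How far does the barrier of this step differ from one level of theory to the next?

Tutor: Let us begin with the drawing, `N#C[C@H]1[C@H](C(F)(F)F)[C@@H:8]2[CH:6]=[CH:7][C@H:2]1[N:5]=[N:9]2>>N#C[C@H]1[C@H](C(F)(F)F)[CH:8]=[CH:6][CH:7]=[CH:2]1.[N:5]#[N:9]`. C2 and C8 are the two bridgehead carbons, and each holds one hydrogen. C2 is bonded to N5 and C8 to N9, so a nitrogen-nitrogen double bond forms one bridge between them. C6 and C7 form the other bridge, a carbon-carbon double bond. The ring carbon next to C2 carries the cyano group, and the ring carbon next to C8 carries the trifluoromethyl group.

Now read across the arrow. C2-N5 breaks and N9-C8 breaks. C2-C7 and C8-C6 each rise to a double bond, and C6-C7 drops to a single bond. N5-N9 rises to the triple bond of dinitrogen. What remains is a six-membered ring with two carbon-carbon double bonds. As drawn, from left to right, this step is a retro-Diels-Alder loss of dinitrogen from the bridged adduct of an azine and an alkene or allene.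

The saddle point and the minima on both sides were optimised at B3LYP-D3(BJ)/def2-SVP, and every other level is a single point on those geometries. For the numbers here, energies are given in electronic energy at B3LYP-D3(BJ)/def2-SVP in the gas phase and a barrier is counted from the reactant at its lowest located minimum, unless something else is named. What does each of the other levels do to the barrier, and how high does the barrier then stand?

The shifts come before the barriers. Our first stop is the level that changes the basis set alone: in electronic energy in the gas phase, the change from B3LYP-D3(BJ)/def2-SVP to B3LYP-D3(BJ)/def2-TZVP//B3LYP-D3(BJ)/def2-SVP lowers the barrier, counted from the reactant at its lowest located minimum, by 1.4 kcal/mol. The next two levels share one functional and differ in basis set. With the first of them, in electronic energy in the gas phase, the change from B3LYP-D3(BJ)/def2-SVP to M06-2X/6-31G(d)//B3LYP-D3(BJ)/def2-SVP raises the barrier, counted from the reactant at its lowest located minimum, by 2.6 kcal/mol. With the second, in electronic energy in the gas phase, the change from B3LYP-D3(BJ)/def2-SVP to M06-2X/def2-TZVP//B3LYP-D3(BJ)/def2-SVP raises the barrier, counted from the reactant at its lowest located minimum, by 1.9 kcal/mol. Then a third functional enters, and in electronic energy in the gas phase, the change from B3LYP-D3(BJ)/def2-SVP to PBE0-D3(BJ)/def2-TZVP//B3LYP-D3(BJ)/def2-SVP raises the barrier, counted from the reactant at its lowest located minimum, by 2.5 kcal/mol. The series closes with a fourth functional and a fourth basis set: in electronic energy in the gas phase, the change from B3LYP-D3(BJ)/def2-SVP to ωB97X-D/6-311+G(d,p)//B3LYP-D3(BJ)/def2-SVP raises the barrier, counted from the reactant at its lowest located minimum, by 3.6 kcal/mol.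

Now for the heights in the same order: level after level on the same structures (the saddle point and the minima on both sides, from B3LYP-D3(BJ)/def2-SVP), the barrier in electronic energy above the reactant at its lowest located minimum in the gas phase reads 6.1 kcal/mol at B3LYP-D3(BJ)/def2-SVP, 4.7 kcal/mol at B3LYP-D3(BJ)/def2-TZVP, 8.7 kcal/mol at M06-2X/6-31G(d), 8.0 kcal/mol at M06-2X/def2-TZVP, 8.6 kcal/mol at PBE0-D3(BJ)/def2-TZVP and 9.7 kcal/mol at ωB97X-D/6-311+G(d,p).

What about the other end of the path, with the two products apart from each other? For the geometry's own level and its basis-set partner, the calculation gives a -35.8 kcal/mol reaction energy in electronic energy between the separate, relaxed molecules of the two sides at B3LYP-D3(BJ)/def2-SVP in the gas phase and then a -41.7 kcal/mol reaction energy in electronic energy between the separate, relaxed molecules of the two sides at B3LYP-D3(BJ)/def2-TZVP//B3LYP-D3(BJ)/def2-SVP in the gas phase. The pair with the shared functional comes next, with a -34.9 kcal/mol reaction energy in electronic energy between the separate, relaxed molecules of the two sides at M06-2X/6-31G(d)//B3LYP-D3(BJ)/def2-SVP in the gas phase and then a -41.2 kcal/mol reaction energy in electronic energy between the separate, relaxed molecules of the two sides at M06-2X/def2-TZVP//B3LYP-D3(BJ)/def2-SVP in the gas phase. The remaining two levels close the series with a -31.6 kcal/mol reaction energy in electronic energy between the separate, relaxed molecules of the two sides at PBE0-D3(BJ)/def2-TZVP//B3LYP-D3(BJ)/def2-SVP in the gas phase and then a -37.8 kcal/mol reaction energy in electronic energy between the separate, relaxed molecules of the two sides at ωB97X-D/6-311+G(d,p)//B3LYP-D3(BJ)/def2-SVP in the gas phase.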